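The case opens at the reactant end of the path, with the two molecules as drawn, `C/[N:7]=[N+:8](\C)[N-:6]C(C)=O` and `[CH:4]#[C:1]C(C)=O`. The first is a chain of three nitrogen atoms. N6, at one end, carries an acetyl group and a formal negative charge; N8, in the middle, carries a methyl group and a formal positive charge; N7, at the other end, carries another methyl group and is joined to N8 by a double bond. The partner is a terminal alkyne: C1 bears an acetyl group, C4 bears a hydrogen atom, and a triple bond links the two carbons. The step, with its reacting atoms labelled, is `CC(=O)[N-:6]/[N+:8](C)=[N:7]/C.CC(=O)[C:1]#[CH:4]>>CC(=O)[N:6]1[N:8](C)[N:7](C)[C:1](C(C)=O)=[CH:4]1`. The step drawn here, read from left to right, is a 1,3-dipolar cycloaddition of an azimine to an alkyne.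

Reading the two sides against each other shows what has to change. Two bonds form, N7-C1 and N6-C4, and they close a five-membered ring of N6, N8, N7, C1 and C4 in the drawn product. The carbon with the acetyl group is thus joined to the nitrogen with the methyl group, and the carbon with the hydrogen atom to the nitrogen with the acetyl group. N7-N8 is a double bond on the left and a single bond on the right; C1-C4 is triple on the left and double on the right. The formal charges on N6 and N8 are absent from the drawn product.

What the drawings leave open concerns the path between the two sides. Where along it does the transition state lie, and how high is it? Do N7-C1 and N6-C4 change together, or one after the other? And does a minimum lie between the changes of these two bonds?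

Throughout, the level is B3LYP-D3(BJ)/def2-SVP in the gas phase and the energies are given in electronic energy, unless something else is named; a barrier is counted from the complex of the two partners. In what comes, by bond order is meant the Wiberg bond order in the IAO basis, by charge the IAO charge.

The atoms to look at are the two pairs that the new bonds join, N7 with C1 and N6 with C4, and the gap across each pair is the quantity to follow along the path. At 1% of the stretch of the path in which the bonds change the electronic energy at B3LYP-D3(BJ)/def2-SVP in the gas phase is 3.4 kcal/mol above the complex of the two partners, with N7-C1 at 2.86 Å (bond order 0.04), N6-C4 at 2.46 Å (0.10).

The next thing to locate is the saddle point. The transition state comes at 27% of the stretch of the path in which the bonds change. Judged by how far the bond changes have come, the transition state is early. The climb to it comes out as a barrier of 9.3 kcal/mol in electronic energy above the complex of the two partners at B3LYP-D3(BJ)/def2-SVP in the gas phase, set beside a barrier of 13.3 kcal/mol in electronic energy above the complex of the two partners at ωB97M-V/def2-TZVP//B3LYP-D3(BJ)/def2-SVP in the gas phase.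

What of the sequence of the two new bonds? Along the path N7-C1 lags behind N6-C4. N6-C4 reaches half of its change at 31% of the stretch of the path in which the bonds change, and N7-C1 reaches half of its change at 69% of that stretch. The remaining question concerns a minimum between these two changes. The path runs in two stages through a single transition state, with no minimum between them.

Another place on this stretch lies on the other side of the saddle point, and the gap between N7 and C1 is the thing to read there. At 74% of the stretch of the path in which the bonds change the electronic energy at B3LYP-D3(BJ)/def2-SVP in the gas phase is 5.1 kcal/mol below the complex of the two partners, with N7-C1 at 1.95 Å (bond order 0.63), N6-C4 at 1.49 Å (0.93). The point at 74% of that stretch is not the path's end: its energy stands 53.9 kcal/mol above the minimum at the product end of the path. For the step, the calculation gives a reaction energy in electronic energy between the minima at the two ends of the path at B3LYP-D3(BJ)/def2-SVP in the gas phase that comes to -59.0 kcal/mol.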